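Which bonds change in `CS[C:1](=[S:7])[O:6][CH2:5][CH2:8]c1ccoc1>>CS[C:1]([SH:7])=[O:6].c1cc([CH:8]=[CH2:5])co1`, and what do I allow for when the barrier of this step comes from two kinds of calculation?

One bond has to be made, H8-S7, and two have to be broken, H8-C8 and C5-O6. The step drawn here, read from left to right, is a Chugaev elimination. Start with the reactant, `CS[C:1](=[S:7])[O:6][CH2:5][CH2:8]c1ccoc1`. Its carbon C1 carries three groups: a methylsulfanyl group on a single bond, S7 on a double bond, and O6 on a single bond. O6 leads into a chain of two carbons. C5 is the methylene carbon bonded to O6, and its two hydrogens keep their bonds. C8 is the next carbon along, also a methylene carbon, and it bears H8, one further hydrogen and the furan ring. That ring has five atoms and is joined to C8 through a ring carbon that has no bond to the ring oxygen. No bond of the methylsulfanyl group or of the furan ring changes.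

Now the changes. S7 and C8 are linked in the reactant through C1, O6 and C5. S7 takes H8 from C8, and O6 parts from C5. Three further bonds change their order: C8-C5 rises to a double bond, O6-C1 rises to a double bond, and C1-S7 drops to a single bond. At the saddle point the reacting atoms form a ring of six atoms: S7, C1, O6, C5, C8 and H8. The products are two molecules: `CS[C:1](=[O:6])[SH:7]`, whose C1 now bears O6 as a carbonyl oxygen and S7 as a thiol sulfur with the former H8, and `[CH2:5]=[CH:8]c1ccoc1`, whose new vinyl group, made of C8 and C5, stands on the furan ring.

Gas phase, electronic energies, barriers from the reactant at its lowest located minimum; the geometries come from B3LYP-D3(BJ)/def2-SVP. This step's barrier reads 38.9 kcal/mol at B3LYP-D3(BJ)/def2-SVP and 37.1 kcal/mol at B3LYP-D3(BJ)/def2-TZVP, a move by -1.8 kcal/mol. Eight of ten of the 105 steps of its class computed alike show a move between -2.3 kcal/mol and -1.0 kcal/mol, with a median of -1.6 kcal/mol: this step lies inside that span. In eight of ten or more of these steps the class's median, added to the barrier at B3LYP-D3(BJ)/def2-SVP, gave the barrier at B3LYP-D3(BJ)/def2-TZVP to within 0.7 kcal/mol: on a next step of the class computed alike allow for that much. This step's own sum, 37.3 kcal/mol, misses its barrier at B3LYP-D3(BJ)/def2-TZVP by 0.2 kcal/mol: within the allowance; with nothing added the two barriers lie 1.8 kcal/mol apart; this step is one of the 105 steps counted.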